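Start with what sits on the reacting atoms. In `[CH2:3]=[S+:6][O-:5]` a bare methylene carbon, C3, is double-bonded to the sulfur S6, and S6 also carries the oxygen O5. The two ends of this three-atom unit are a carbon with two hydrogens and an oxygen with a formal negative charge, and the sulfur between them has the formal positive charge. In `[CH:7]#[C:8]c1ccc([N+](=O)[O-])cc1` the triple bond has two different ends: C8 carries the para-nitrophenyl ring, and C7 carries one hydrogen.

Each end of the three-atom unit has to find one end of the alkyne, and there are two ways to line them up. One is the substituted carbon at carbon path, `[CH2:3]=[S+:6][O-:5].O=[N+]([O-])c1ccc([C:8]#[CH:7])cc1>>O=[N+]([O-])c1ccc([C:8]2=[CH:7][O:5][S:6][CH2:3]2)cc1`. Here C3-C8 forms and O5-C7 forms. The other is the substituted carbon at oxygen path, `[CH2:3]=[S+:6][O-:5].O=[N+]([O-])c1ccc([C:8]#[CH:7])cc1>>O=[N+]([O-])c1ccc([C:8]2=[CH:7][CH2:3][S:6][O:5]2)cc1`. Here C3-C7 forms and O5-C8 forms. On either path C3-S6 drops to a single bond. Each product, `O=[N+]([O-])c1ccc([C:8]2=[CH:7][O:5][S:6][CH2:3]2)cc1` or `O=[N+]([O-])c1ccc([C:8]2=[CH:7][CH2:3][S:6][O:5]2)cc1`, is a five-membered ring of three carbons, the sulfur and the oxygen, and C7 and C8 stay joined by a double bond in that ring.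

The forecaster reasoned that the nitrophenyl group would pull electron density out of the triple bond. It reasoned that the larger lobe of the empty orbital would lie on C7 because negative charge building at C8 could spread into the nitroaryl ring. The forecaster thought that the soft methylene end C3 would be the better partner for C7. It argued that the hard oxygen end should pair with the more positive C8. It judged that the smaller oxygen would sit best next to the aryl group. The forecaster expected that the substituted carbon at oxygen path would have the lower barrier, and it guessed a size for the gap.

For the energies, unless something else is named, an energy here is an electronic energy at ωB97M-V/def2-TZVP on geometries from B3LYP-D3(BJ)/def2-SVP in the gas phase, and a barrier is counted from the separated molecules. The blind forecast that the substituted carbon at oxygen path would have the lower barrier holds: the barrier in electronic energy above the separated molecules at ωB97M-V/def2-TZVP//B3LYP-D3(BJ)/def2-SVP in the gas phase on the substituted carbon at carbon path, 23.1 kcal/mol, is higher than that on the substituted carbon at oxygen path, 20.1 kcal/mol.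

Next come the transition states. On both paths the reacting atoms form a ring of five atoms at the transition state. By bond order is meant the Wiberg bond order in the IAO basis, at B3LYP-D3(BJ)/def2-SVP. The transition state is early in both paths. With that in hand, ask how far each new bond has come.

Begin with the alignment that joins C3 to C8. C3-C8 has covered 28% of the way to its product bond order at the transition state of the substituted carbon at carbon path, and O5-C7 has covered 32% of the way to its product bond order. The two forming bonds have made 30% of their change in bond order on average. This structure shows a synchronicity of 0.93 at the transition state of the substituted carbon at carbon path.

Now take the alignment that joins C3 to C7. C3-C7 has covered 40% of the way to its product bond order at the transition state of the substituted carbon at oxygen path, and O5-C8 has covered 14% of the way to its product bond order. At the transition state of the substituted carbon at oxygen path, C3-C7 is further along than O5-C8. The two forming bonds have made 27% of their change in bond order on average at the transition state of the substituted carbon at oxygen path. This structure shows a synchronicity of 0.51 at the transition state of the substituted carbon at oxygen path.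

Now set the two barriers against each other. The substituted carbon at oxygen path is favoured over the substituted carbon at carbon path, of the paths computed, and the barrier in electronic energy above the separated molecules at ωB97M-V/def2-TZVP//B3LYP-D3(BJ)/def2-SVP in the gas phase of the substituted carbon at carbon path lies 3.0 kcal/mol above that of the substituted carbon at oxygen path. As to the size of that gap, the blind forecast of 3.0 kcal/mol for the gap by which the substituted carbon at oxygen path would lie below the other, both barriers taken in electronic energy above the separated molecules at ωB97M-V/def2-TZVP//B3LYP-D3(BJ)/def2-SVP in the gas phase, came out exactly right, which counts as a hit.

What separates the two transition states? Take the overall progress of the new bonds: the mean share of their change in bond order that the two forming bonds have made at the transition state of the substituted carbon at oxygen path, 27%, and that at the transition state of the substituted carbon at carbon path, 30%, are about the same. Then take the balance between the two new bonds: the synchronicity at the transition state of the substituted carbon at oxygen path, 0.51, is smaller than that at the transition state of the substituted carbon at carbon path, 0.93. The two ring products can be set side by side as well: the reaction energy in electronic energy between the separate, relaxed molecules of the two sides at ωB97M-V/def2-TZVP//B3LYP-D3(BJ)/def2-SVP in the gas phase on the substituted carbon at carbon path, -52.2 kcal/mol, is higher than that on the substituted carbon at oxygen path, -53.3 kcal/mol. The barriers can also be read with the method that gave the geometries: the barrier in electronic energy above the separated molecules at B3LYP-D3(BJ)/def2-SVP in the gas phase on the substituted carbon at carbon path, 12.4 kcal/mol, is higher than that on the substituted carbon at oxygen path, 9.0 kcal/mol.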